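How high is the barrier of the step you see here: `CCC(=O)/[C:1](=[CH:3]/[CH-:2][N+]#[C:6]C)[CH3:9]>>CCC(=O)[C:1](/[CH:3]=[CH:2]\N=[CH:6]\C)=[CH2:9]`?

The step drawn here, read from left to right, is a [1,6] shift of hydrogen from a methyl group, cis to the dipole on the far carbon of the vinyl group, to the nitrile carbon of a C-vinyl nitrile ylide, giving a 2-azatriene.

Read the left side with me. C1 carries the methyl carbon C9 and a propanoyl group, and it is double-bonded to C3. C3 is joined to C2, which bears a formal minus charge. C2 is joined to a nitrogen with a formal plus charge, and that nitrogen is triply bonded to C6, which carries a second methyl group.

Which bonds must change? H9-C9 breaks and H9-C6 forms. In the same step, C9-C1 rises to a double bond, C1-C3 drops to a single bond, C3-C2 rises to a double bond and the triple bond between the nitrogen and C6 drops to a double bond.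

So what do you need to ask? At the saddle point, how far does H9 stand from each carbon? Has either bond come further than the other? What charge does H9 carry as it travels?

The charges are IAO charges and the bond orders are of Wiberg's kind, in the IAO basis, at B3LYP-D3(BJ)/def2-SVP.

For reference, you start with H9-C9 measuring 1.10 Å at the reactant end of the path and finish with H9-C6 measuring 1.11 Å at the product end of the path. The optimised saddle point has 1.41 Å for H9-C6 and 1.29 Å for H9-C9 at the transition state, and it shows a single imaginary frequency of 971i cm-1.

How far has each bond come? H9-C6 has made 42% of its change in bond order at the transition state, and H9-C9 has made 44% of its change in bond order. So, at the transition state, H9-C9 and H9-C6 are about equally far along, with a synchronicity of 0.98 at the transition state.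

And the hydrogen? The calculation places 0.12 e on H9 at the reactant end of the path and 0.12 e on H9 at the transition state.

Where does this point lie along the route? The transition state is central, and the path has a single stage.

Now for the height. Unless something else is named, barriers are counted from the minimum at the reactant end of the path and given in enthalpy, in the gas phase, at ωB97M-V/def2-TZVP//B3LYP-D3(BJ)/def2-SVP.

The climb comes out as a 9.9 kcal/mol barrier at ωB97M-V/def2-TZVP//B3LYP-D3(BJ)/def2-SVP in the gas phase, in enthalpy, above the minimum at the reactant end of the path.

Where does the step end? The computed path closes with a -21.6 kcal/mol reaction energy at ωB97M-V/def2-TZVP//B3LYP-D3(BJ)/def2-SVP in the gas phase, in enthalpy, between the minima at the two ends of the path.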